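The question is how high the barrier of `Clc1ccc(/[CH:8]=[S+:1]/[O-:3])cc1.CS[CH:7]=[CH2:6]>>CS[C@H:7]1[O:3][S:1][C@@H:8](c2ccc(Cl)cc2)[CH2:6]1` stands and what its transition state looks like.

The forecaster reasoned that the methylthio group on C7 would feed electron density into the double bond and make C6 the nucleophilic end. The step drawn here, read from left to right, is a 1,3-dipolar cycloaddition of a sulfine (a thiocarbonyl oxide) to an alkene. Partner A is `[O-:3]/[S+:1]=[CH:8]/c1ccc(Cl)cc1`, which bears S1, O3 and C8, and partner B is `[CH2:6]=[CH:7]SC`, which bears C6 and C7. C7 bears the methylthio group, C6 is the methylene end of the alkene, and C8 bears the chlorophenyl ring. Two bonds form, C8-C6 and O3-C7, and the product holds a five-membered ring of C7, O3, S1, C8 and C6.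

The forecaster reasoned that C8 would carry positive character induced by the sulfur next to it. It reasoned that O3 would bear the negative charge and act as the nucleophilic terminus. From the structures one would then expect C6 to attack C8 and O3 to close onto C7. The forecaster argued that C7 could best stabilise cationic character through its adjacent sulfur. The forecaster expected a clearly asynchronous transition state with zwitterionic character along the path. It expected C8-C6 to be well advanced and O3-C7 to stay long. The forecaster reasoned that the match of the electron-rich alkene with the polar sulfine should ease the barrier. It thought that the reactive sulfine should help in the same direction. The forecaster judged that a strongly exothermic ring closure should keep the geometry from being late. It concluded that the transition state should be central, with one forming bond advanced and the other barely begun.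

Now the answer. The level is ωB97M-V/def2-TZVP//B3LYP-D3(BJ)/def2-SVP in the gas phase and the energies are given in electronic energy, unless something else is named; a barrier is counted from the complex of the two partners. The calculation gives a barrier of 16.4 kcal/mol in electronic energy above the complex of the two partners at ωB97M-V/def2-TZVP//B3LYP-D3(BJ)/def2-SVP in the gas phase. The blind forecast of 14.0 kcal/mol for the barrier in electronic energy above the complex of the two partners at ωB97M-V/def2-TZVP//B3LYP-D3(BJ)/def2-SVP in the gas phase was 2.4 kcal/mol too low. The ring closure comes with a reaction energy of -30.0 kcal/mol in electronic energy between the minima at the two ends of the path at ωB97M-V/def2-TZVP//B3LYP-D3(BJ)/def2-SVP in the gas phase.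

Next, the geometry of the saddle point. The optimised structure has C8-C6 at 2.01 Å at the transition state. The forecast of 2.15 Å for C8-C6 was 0.14 Å too long, which counts as a hit. The oxygen end of the ring shows O3-C7 at 2.49 Å. The forecast of 2.50 Å for O3-C7 was 0.01 Å too long, which counts as a hit. The finished ring has C8-C6 at 1.56 Å at the product end of the path and O3-C7 at 1.41 Å.

How far have the bonds come? The charges are IAO charges and the bond orders are of Wiberg's kind, in the IAO basis, at B3LYP-D3(BJ)/def2-SVP. Along the path the bonds change in one stage. Between the two molecules, partner A has taken up 0.22 e of charge at the transition state, and partner B has given up 0.22 e of charge at the transition state. Among the bonds present in the partners, the computed structure has a bond order of 1.18 for C8-S1 at the transition state, a bond order of 1.42 for C6-C7 and a bond order of 1.14 for O3-S1. The two new bonds carry a bond order of 0.52 for C8-C6 and a bond order of 0.21 for O3-C7. C8-C6 has covered 51% of the way to its product bond order, and O3-C7 has covered 21% of the way to its product bond order. On average the two forming bonds stand at 36% of their change in bond order, with a synchronicity of 0.57 at the transition state. The blind forecast that the transition state would be central does not hold: the saddle point is early.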